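How high is the barrier for this step, `C[n:5]1[n:2][n:9][c:8](-c2ncco2)[n:4]1>>C[N-:5][N+:4]#[C:8]c1ncco1.[N:2]#[N:9]`, and what does its transition state look like?

The forecaster pictured the five-membered ring splitting apart along C8-N9 and N5-N2, and it reasoned that the very stable dinitrogen would be what pulls the ring open. Start there yourself, and read the drawing slowly. From N5 the ring runs to N2, then N9, then C8, then N4, and back to N5. The methyl group sits on N5 and the oxazole ring sits on C8. On the right of the arrow, N2 and N9 have left as dinitrogen, while C8 ends triple-bonded to N4 and N5 carries the negative charge beside its methyl group. The step drawn here, read from left to right, is a loss of dinitrogen from a 2,5-disubstituted tetrazole to a nitrile imine.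

The forecaster reasoned that the barrier should be high. It argued that two strong ring bonds would have to be largely severed before the new triple bonds were complete. The forecaster thought the oxazole ring on C8 would help somewhat by spreading the charge that builds on C8 and N4. It judged the methyl group on N5 to be a mild help to the negative nitrogen end, but it expected neither group to lower the barrier dramatically. For the geometry, the forecaster reasoned that C8-N9 would weaken readily once N4 began to take up triple-bond character. It expected that bond to stretch beyond N5-N2 at the transition state, with N5-N2 lagging. The forecaster concluded that the transition state should sit centrally on the path, since both breaking bonds would be roughly midway gone.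

Now we can open the calculation. What follows is free energy (harmonic, 1 M) at B3LYP-D3(BJ)/def2-SVP in the gas phase wherever nothing else is named, with each barrier counted from the minimum at the reactant end of the path. The calculation gives a barrier of 39.1 kcal/mol in free energy (harmonic, 1 M) above the minimum at the reactant end of the path at B3LYP-D3(BJ)/def2-SVP in the gas phase. The blind forecast of 42.0 kcal/mol for the barrier in free energy (harmonic, 1 M) above the minimum at the reactant end of the path at B3LYP-D3(BJ)/def2-SVP in the gas phase lies 2.9 kcal/mol over the calculated value. For the whole step, the computed figure is a reaction energy of 12.3 kcal/mol in free energy (harmonic, 1 M) between the minima at the two ends of the path at B3LYP-D3(BJ)/def2-SVP in the gas phase.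

Take the breaking bonds one at a time, beginning on the carbon side. The ring has a C8-N9 distance of 1.36 Å at the reactant end of the path, and the saddle point has a C8-N9 distance of 1.80 Å at the transition state. The forecast of 2.05 Å for C8-N9 is 0.25 Å longer than the calculated value. The nitrogen-nitrogen bond that breaks shows an N5-N2 distance of 1.33 Å at the reactant end of the path, and then an N5-N2 distance of 2.19 Å at the transition state. The forecast of 1.90 Å for N5-N2 is 0.29 Å shorter than the calculated value.

Lengths tell you where the atoms are, and the bonding tells you what the electrons are doing. The charges are IAO charges and the bond orders are of Wiberg's kind, in the IAO basis. Look at N5, which carries a charge of 0.15 e on N5 at the reactant end of the path and then a charge of -0.16 e on N5 at the transition state. N9 carries a charge of -0.20 e on N9 at the reactant end of the path and then a charge of -0.04 e on N9 at the transition state. At the saddle point itself, the two breaking bonds show a bond order of 0.52 for C8-N9 and a bond order of 0.31 for N5-N2. Elsewhere in the ring the same point has a bond order of 1.79 for C8-N4, a bond order of 2.54 for N2-N9 and a bond order of 1.50 for N4-N5. On how the path runs, along the path the bonds change in one stage, and along the path C8-N9 lags behind N5-N2. The step carries a synchronicity of 0.89 at the transition state. C8-N9 has covered 61% of the way to its product bond order at the transition state, and N5-N2 has covered 77% of the way to its product bond order. The forecaster's guess that C8-N9 would stretch further, with N5-N2 lagging, does not hold. The two breaking bonds have made 69% of their change in bond order on average. The blind forecast that the transition state would be central does not hold: the saddle point is late.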